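`CO/[CH:7]=[CH:1]/[CH:5]=[CH:3]/C.C[CH:9]=[O:6]>>CO[C@@H:7]1[CH:1]=[CH:5][C@H:3](C)[O:6][C@H:9]1C`

`C/[CH:3]=[CH:5]/[CH:1]=[CH:7]/C=O.C[CH:9]=[O:6]>>C[C@@H:3]1[CH:5]=[CH:1][C@H:7](C=O)[C@@H:9](C)[O:6]1`

Read from left to right, both reactions drawn here are of one class: each is a hetero-Diels-Alder reaction of a diene with a heterodienophile.

The methoxy member and the formyl member differ in a single group, the one on C7: a methoxy group in the methoxy member, a formyl group in the formyl member. The rest of the two drawings is the same. Each diene is an open chain with the double bonds C7-C1 and C5-C3, joined through C1-C5, and with a methyl group on C3. The partner in both reactions is acetaldehyde, with its carbonyl carbon C9, its oxygen O6 and a methyl group on C9.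

Two new bonds form: C7-C9 and C3-O6. No atoms joined in the reactants come apart. In the same step, C7-C1 drops to a single bond, C5-C3 drops to a single bond, C9-O6 drops to a single bond, and C1-C5 rises to a double bond. The changed group sits directly on C7, one of the atoms that gains a bond.

Each product is a six-membered ring of C7, C1, C5, C3, O6 and C9, with one oxygen in the ring and its double bond at C1-C5. The ring carries a methyl group on C3, a methyl group on C9, and the methoxy or formyl group on C7. Each product is drawn as a single stereoisomer, with stereocentres at C3, C7 and C9.

Every barrier below is an electronic energy in the gas phase; no structure is optimised anew for either level: the geometries are those of B3LYP-D3(BJ)/def2-SVP; both members' barriers are counted from the separated molecules; which barrier is the lower is said only for gaps over 1.0 kcal/mol.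

At B3LYP-D3(BJ)/def2-SVP one finds a barrier of 23.1 kcal/mol for the methoxy member and of 18.8 kcal/mol for the formyl member; between the two lies a gap of 4.3 kcal/mol, the formyl member being the lower.

The barriers at ωB97M-V/def2-TZVP are 28.3 kcal/mol for the methoxy member and 23.8 kcal/mol for the formyl member: the two lie 4.5 kcal/mol apart, and the formyl member has the lower barrier.

Going from B3LYP-D3(BJ)/def2-SVP to ωB97M-V/def2-TZVP, the barrier of the methoxy member moves by +5.2 kcal/mol, that of the formyl member by +5.0 kcal/mol; the gap between the two, counted as the formyl member's barrier less the methoxy member's, changes from -4.3 kcal/mol to -4.5 kcal/mol, by 0.2 kcal/mol.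

Among 509 counted pairs that 516 reactions of the class form, a barrier's move has a median size of 5.1 kcal/mol, a gap's move one of 0.5 kcal/mol, and eight of ten gaps move by no more than 0.9 kcal/mol; the order that is called at B3LYP-D3(BJ)/def2-SVP, in 357 pairs, stands at ωB97M-V/def2-TZVP in 331, is turned round in 1 and is too close to call in 25; this pair is among those counted.

If a further pair of this class is in question, take the gap at B3LYP-D3(BJ)/def2-SVP as the estimate of the gap at ωB97M-V/def2-TZVP, usually to within 0.9 kcal/mol; a barrier by itself moves by 5.1 kcal/mol in the median, at least twice as far as a gap (0.5 kcal/mol); how true either level is lies outside these numbers.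

This pair's own move of the gap, 0.2 kcal/mol, lies within the 0.9 kcal/mol that covers eight cases of ten; the order of the two holds, with the formyl member the lower at B3LYP-D3(BJ)/def2-SVP as at ωB97M-V/def2-TZVP.

How often such an estimate holds was counted on some computed cases of the class; for further cases it may hold less often.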